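The structures of `O=[N+]([O-])c1ccc(S[C:8]([O:7][CH2:1][CH:6]=[CH2:2])=[S:9])cc1>>O=[N+]([O-])c1ccc(S[C:8](=[O:7])[S:9][CH2:2][CH:6]=[CH2:1])cc1` put an allyl group on O7 through C1, with C6 next to C1 and C2 at the alkene end. C8 carries O7, the thiocarbonyl sulfur S9 and a second sulfur, which links it to a benzene ring with a nitro group para to that sulfur. Reading the two sides against each other, S9-C2 forms and O7-C1 breaks. C8-O7 rises to a double bond and S9-C8 drops to a single bond. C1-C6 rises to a double bond and C6-C2 drops to a single bond. As drawn, from left to right, this step is a concerted [3,3] rearrangement of an O-allylic thiono compound to the S-allylic thiolo compound. At the saddle point the six atoms of the ring, C1, O7, C8, S9, C2 and C6, lie roughly as in the boat form of cyclohexane.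

The forecaster reasoned, mistakenly, that a boat would push the lone pairs on S9 and O7 toward each other; both atoms are bonded to C8 and lie about as far apart in a boat as in a chair. The forecaster expected the aryl thio group with its nitro substituent to withdraw electron density. That withdrawal should stabilise a partial negative charge on S9 and should weaken O7-C1. Both effects should lower the barrier. The forecaster reasoned that the product would gain a strong carbon-oxygen double bond at the price of a weak carbon-sulfur double bond. It expected the new carbon-sulfur single bond to repay only part of the lost carbon-oxygen single bond. The forecaster concluded that the thiono to thiolo change should make the step clearly downhill.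

Energies are given in electronic energy at ωB97M-V/def2-TZVP//B3LYP-D3(BJ)/def2-SVP in the gas phase, unless something else is named, and a barrier is counted from the reactant at its lowest located minimum. The calculation gives a 29.8 kcal/mol barrier in electronic energy above the reactant at its lowest located minimum at ωB97M-V/def2-TZVP//B3LYP-D3(BJ)/def2-SVP in the gas phase. For the height of the boat saddle point, the blind forecast of 30.0 kcal/mol for the barrier in electronic energy above the reactant at its lowest located minimum at ωB97M-V/def2-TZVP//B3LYP-D3(BJ)/def2-SVP in the gas phase lies 0.2 kcal/mol over the calculated value and counts as a hit. The count can also start at the minimum that the path itself reaches on the reactant side, and from there the path shows a 29.8 kcal/mol barrier in electronic energy above the minimum at the reactant end of the path at ωB97M-V/def2-TZVP//B3LYP-D3(BJ)/def2-SVP in the gas phase.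

Turning to the level of theory, the barrier in electronic energy above the reactant at its lowest located minimum in the gas phase, always with the saddle point and the minima on both sides as optimised at B3LYP-D3(BJ)/def2-SVP, comes to 24.4 kcal/mol at B3LYP-D3(BJ)/def2-SVP, 25.0 kcal/mol at B3LYP/6-31G(d), 29.9 kcal/mol at M06-2X/6-311+G(d,p) and 29.8 kcal/mol at ωB97M-V/def2-TZVP. In one comparison, set against B3LYP-D3(BJ)/def2-SVP, B3LYP/6-31G(d)//B3LYP-D3(BJ)/def2-SVP moves the barrier, counted from the reactant at its lowest located minimum, by 0.6 kcal/mol, which counts as about the same, both in electronic energy in the gas phase. In a second comparison, set against B3LYP-D3(BJ)/def2-SVP, M06-2X/6-311+G(d,p)//B3LYP-D3(BJ)/def2-SVP raises the barrier, counted from the reactant at its lowest located minimum, by 5.5 kcal/mol, both in electronic energy in the gas phase.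

Solvent comes last, with two continuum models for each of two media. Going from the gas phase to a conductor-like polarizable continuum model of acetonitrile at B3LYP-D3(BJ)/def2-SVP, in electronic energy, lowers the barrier, counted from the reactant at its lowest located minimum, by 1.8 kcal/mol. With the other model of the same medium, going from the gas phase to the SMD (solvation model based on density) continuum model of acetonitrile at B3LYP-D3(BJ)/def2-SVP, in electronic energy, lowers the barrier, counted from the reactant at its lowest located minimum, by 2.1 kcal/mol. Moving on to the second medium, going from the gas phase to a conductor-like polarizable continuum model of toluene at B3LYP-D3(BJ)/def2-SVP, in electronic energy, moves the barrier, counted from the reactant at its lowest located minimum, by 1.0 kcal/mol, which counts as about the same. Its other model completes the set: going from the gas phase to the SMD (solvation model based on density) continuum model of toluene at B3LYP-D3(BJ)/def2-SVP, in electronic energy, lowers the barrier, counted from the reactant at its lowest located minimum, by 1.2 kcal/mol.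

The step ends in the product. The path closes with a reaction energy in electronic energy between the minima at the two ends of the path at ωB97M-V/def2-TZVP//B3LYP-D3(BJ)/def2-SVP in the gas phase that comes to -14.5 kcal/mol. The geometry's own level has a reaction energy in electronic energy between the minima at the two ends of the path at B3LYP-D3(BJ)/def2-SVP in the gas phase that comes to -13.5 kcal/mol. The calculation also shows a reaction energy in electronic energy between the separate, relaxed molecules of the two sides at ωB97M-V/def2-TZVP//B3LYP-D3(BJ)/def2-SVP in the gas phase that comes to -14.9 kcal/mol. The blind forecast of -17.0 kcal/mol for the reaction energy in electronic energy between the separate, relaxed molecules of the two sides at ωB97M-V/def2-TZVP//B3LYP-D3(BJ)/def2-SVP in the gas phase lies 2.1 kcal/mol under the calculated value.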